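What can be read off `C[S@@:9](=[O:7])[CH2:3][CH2:8]C#N` before any energy is asked for? S9 carries a methyl group, the oxygen O7 and the methylene carbon C3. C3 is joined to C8, and C8 bears the cyano group and the hydrogen H8. The products are `C[S:9][OH:7]` and `N#C[CH:8]=[CH2:3]`, so the changes can be listed from the drawings alone. H8-O7 forms. H8-C8 breaks. C3-S9 breaks. C8-C3 rises to a double bond, and S9-O7 drops to a single bond. The cyano group stays on C8 throughout, and the methyl group stays on S9.

Which atoms have to meet at the saddle point? H8, O7, S9, C3 and C8 are the reacting atoms, and at the saddle point they form a ring of five atoms. The whole change is written as `C[S@@:9](=[O:7])[CH2:3][CH2:8]C#N>>C[S:9][OH:7].N#C[CH:8]=[CH2:3]`.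

The saddle point and the minima on both sides were optimised at B3LYP-D3(BJ)/def2-SVP; every other level is a single point on those geometries. Three things are open. How high is the climb at the geometry's own level? What does each of the other levels make of it? By how much does each answer stand apart from that of the geometry's own level?

A convention has to be fixed before any of this: energies are given in electronic energy at B3LYP-D3(BJ)/def2-SVP in the gas phase, unless something else is named, and a barrier is counted from the reactant at its lowest located minimum.

How high, then, at the level of the geometries? The calculation gives an 18.6 kcal/mol barrier in electronic energy above the reactant at its lowest located minimum at B3LYP-D3(BJ)/def2-SVP in the gas phase.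

What is left when the dispersion term is taken out of the level's name? The calculation gives an 18.4 kcal/mol barrier in electronic energy above the reactant at its lowest located minimum at B3LYP/def2-SVP//B3LYP-D3(BJ)/def2-SVP in the gas phase.

What comes with another name in front of the same basis set? The calculation gives a 19.6 kcal/mol barrier in electronic energy above the reactant at its lowest located minimum at M06-2X/def2-SVP//B3LYP-D3(BJ)/def2-SVP in the gas phase. With the basis set exchanged as well, it gives a 26.4 kcal/mol barrier in electronic energy above the reactant at its lowest located minimum at M06-2X/def2-TZVP//B3LYP-D3(BJ)/def2-SVP in the gas phase. The last level to ask returns a 21.3 kcal/mol barrier in electronic energy above the reactant at its lowest located minimum at ωB97M-V/def2-SVP//B3LYP-D3(BJ)/def2-SVP in the gas phase.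

Where do the separated products lie? The calculation gives an 11.5 kcal/mol reaction energy in electronic energy between the separate, relaxed molecules of the two sides at B3LYP-D3(BJ)/def2-SVP in the gas phase. Next comes a 5.4 kcal/mol reaction energy in electronic energy between the separate, relaxed molecules of the two sides at B3LYP/def2-SVP//B3LYP-D3(BJ)/def2-SVP in the gas phase. The two remaining names with the same basis set yield a 9.5 kcal/mol reaction energy in electronic energy between the separate, relaxed molecules of the two sides at M06-2X/def2-SVP//B3LYP-D3(BJ)/def2-SVP in the gas phase and an 11.1 kcal/mol reaction energy in electronic energy between the separate, relaxed molecules of the two sides at ωB97M-V/def2-SVP//B3LYP-D3(BJ)/def2-SVP in the gas phase. The calculation also gives a 17.0 kcal/mol reaction energy in electronic energy between the separate, relaxed molecules of the two sides at M06-2X/def2-TZVP//B3LYP-D3(BJ)/def2-SVP in the gas phase.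

Now the shifts of the climb, in the order of the barriers above. According to the calculation, going from B3LYP-D3(BJ)/def2-SVP to B3LYP/def2-SVP//B3LYP-D3(BJ)/def2-SVP, in electronic energy in the gas phase, moves the barrier, counted from the reactant at its lowest located minimum, by 0.2 kcal/mol, which counts as about the same. Likewise, going from B3LYP-D3(BJ)/def2-SVP to M06-2X/def2-SVP//B3LYP-D3(BJ)/def2-SVP, in electronic energy in the gas phase, moves the barrier, counted from the reactant at its lowest located minimum, by 1.0 kcal/mol, which counts as about the same. Then, going from B3LYP-D3(BJ)/def2-SVP to M06-2X/def2-TZVP//B3LYP-D3(BJ)/def2-SVP, in electronic energy in the gas phase, raises the barrier, counted from the reactant at its lowest located minimum, by 7.8 kcal/mol. Finally, going from B3LYP-D3(BJ)/def2-SVP to ωB97M-V/def2-SVP//B3LYP-D3(BJ)/def2-SVP, in electronic energy in the gas phase, raises the barrier, counted from the reactant at its lowest located minimum, by 2.6 kcal/mol.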